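When the azide `CS(=O)(=O)[N:5]=[N+:8]=[N-:2]` meets the alkene `C[C:1](C=O)=[CH2:4]`, which end of the azide chain bonds to the substituted carbon C1?

The azide is a chain of three nitrogens: N5 carries the methanesulfonyl group, N8 stands in the middle, and N2 is the bare terminal atom. The alkene has two carbons of different kind. C1 bears a methyl group and an aldehyde group, and C4 is a methylene end with two hydrogens. Each end of the chain has to find one end of the double bond, and the pairing can be made in two ways. Both ways close a ring of five atoms, and the two rings are isomers that differ in where the sulfonyl nitrogen sits.

The substituted carbon at substituted nitrogen path is drawn as `CS(=O)(=O)[N:5]=[N+:8]=[N-:2].C[C:1](C=O)=[CH2:4]>>CS(=O)(=O)[N:5]1[N:8]=[N:2][CH2:4][C@@:1]1(C)C=O`. Here N5-C1 and N2-C4 form, and the product `C[C@@:1]1(C=O)[CH2:4][N:2]=[N:8][N:5]1S(C)(=O)=O` has the sulfonyl nitrogen N5 on the quaternary carbon C1 and the terminal nitrogen N2 on the methylene carbon C4. The substituted carbon at terminal nitrogen path is drawn as `CS(=O)(=O)[N:5]=[N+:8]=[N-:2].C[C:1](C=O)=[CH2:4]>>CS(=O)(=O)[N:5]1[N:8]=[N:2][C@@:1](C)(C=O)[CH2:4]1`. Here N5-C4 and N2-C1 form, and the product `C[C@:1]1(C=O)[CH2:4][N:5](S(C)(=O)=O)[N:8]=[N:2]1` has N5 on the methylene carbon C4 and N2 on C1. On either path C1-C4 drops to a single bond and N5-N8 drops to a single bond.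

By bond order is meant the Wiberg bond order in the IAO basis, at B3LYP-D3(BJ)/def2-SVP. Three questions stand open. How far have the new bonds come at each transition state? How high is each barrier? Does the gap between the barriers allow a verdict?

Take the substituted carbon at substituted nitrogen path. At its transition state the reacting atoms form a ring of five atoms, with the carbonyl group on C1 s-cis. Which of the two new bonds is the shorter there? N2-C4 at the transition state of the substituted carbon at substituted nitrogen path, 2.03 Å, is shorter than N5-C1, 2.22 Å. How far has each come in bond order? N5-C1 has covered 27% of the way to its product bond order at the transition state of the substituted carbon at substituted nitrogen path, and N2-C4 has covered 43% of the way to its product bond order.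

Now the substituted carbon at terminal nitrogen path, which pairs the ends the other way round. Its transition state again holds a ring of five reacting atoms, with the carbonyl group on C1 s-cis. On the lengths of the new bonds, N5-C4 at the transition state of the substituted carbon at terminal nitrogen path, 2.02 Å, is shorter than N2-C1, 2.31 Å. For the bond orders, N5-C4 has covered 42% of the way to its product bond order at the transition state of the substituted carbon at terminal nitrogen path, and N2-C1 has covered 29% of the way to its product bond order.

With both transition states described, energies come next. Both paths start from the same two molecules. What follows is electronic energy at ωB97M-V/def2-TZVP on geometries from B3LYP-D3(BJ)/def2-SVP in the gas phase, with each barrier counted from the separated molecules, wherever nothing else is named. How high are the two barriers? The barrier in electronic energy above the separated molecules at ωB97M-V/def2-TZVP//B3LYP-D3(BJ)/def2-SVP in the gas phase on the substituted carbon at substituted nitrogen path, 19.8 kcal/mol, and that on the substituted carbon at terminal nitrogen path, 19.6 kcal/mol, are about the same. How wide is the gap between them? The barrier in electronic energy above the separated molecules at ωB97M-V/def2-TZVP//B3LYP-D3(BJ)/def2-SVP in the gas phase of the substituted carbon at terminal nitrogen path and that of the substituted carbon at substituted nitrogen path lie 0.2 kcal/mol apart, which counts as about the same. Can one path be named from this gap? The substituted carbon at terminal nitrogen path and the substituted carbon at substituted nitrogen path lie too close to name a winner.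

What of the place of the two transition states along their paths? The transition state is early in both paths. For the two ring products, the reaction energy in electronic energy between the separate, relaxed molecules of the two sides at ωB97M-V/def2-TZVP//B3LYP-D3(BJ)/def2-SVP in the gas phase on the substituted carbon at substituted nitrogen path, -25.0 kcal/mol, and that on the substituted carbon at terminal nitrogen path, -25.3 kcal/mol, are about the same. How far does the gap hang on the method? The barrier in electronic energy above the separated molecules at B3LYP-D3(BJ)/def2-SVP in the gas phase on the substituted carbon at substituted nitrogen path, 11.7 kcal/mol, and that on the substituted carbon at terminal nitrogen path, 11.7 kcal/mol, are about the same.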